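The bonds that change in `O=[C:8]1[CH:7]=[CH:5][C@:6]1(F)C1OCCO1>>O=[C:8]=[CH:7]/[CH:5]=[C:6](\F)C1OCCO1` are C8-C6, C8-C7, C5-C6 and C7-C5, all four in the ring of C8, C7, C5 and C6. C8-C6 breaks. C8-C7 rises to a double bond, C5-C6 rises to a double bond, and C7-C5 drops to a single bond. No bond forms between atoms that were apart. The fluorine and the five-membered ring with its two oxygens stay on C6, and the oxygen on C8 stays there as well.

The step drawn here, read from left to right, is an electrocyclic ring opening of a cyclobutenone to a vinylketene.

The product holds C8, C7, C5 and C6 as an open chain. How high does the saddle point stand, and what happens to that height when the level of the energy changes? The saddle point and the minima on both sides were optimised at B3LYP-D3(BJ)/def2-SVP, in the gas phase, and every other level here is a single point on those geometries. Unless something else is named, an energy here is an electronic energy at B3LYP-D3(BJ)/def2-SVP in the gas phase, and a barrier is counted from the reactant at its lowest located minimum.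

What does each of the other levels do to the barrier on these same structures? Two of them share the leading name of the geometry's own. In the first case, going from B3LYP-D3(BJ)/def2-SVP to B3LYP/6-31G(d)//B3LYP-D3(BJ)/def2-SVP, in electronic energy in the gas phase, moves the barrier, counted from the reactant at its lowest located minimum, by 0.1 kcal/mol, which counts as about the same. In the second, going from B3LYP-D3(BJ)/def2-SVP to B3LYP/def2-SVP//B3LYP-D3(BJ)/def2-SVP, in electronic energy in the gas phase, moves the barrier, counted from the reactant at its lowest located minimum, by 0.0 kcal/mol, which counts as about the same.

Three levels remain, sharing one name among them with three basis sets. On the first of these, going from B3LYP-D3(BJ)/def2-SVP to ωB97X-D/6-311+G(d,p)//B3LYP-D3(BJ)/def2-SVP, in electronic energy in the gas phase, raises the barrier, counted from the reactant at its lowest located minimum, by 4.0 kcal/mol. On the second, going from B3LYP-D3(BJ)/def2-SVP to ωB97X-D/def2-SVP//B3LYP-D3(BJ)/def2-SVP, in electronic energy in the gas phase, raises the barrier, counted from the reactant at its lowest located minimum, by 5.1 kcal/mol. And on the third, going from B3LYP-D3(BJ)/def2-SVP to ωB97X-D/def2-TZVP//B3LYP-D3(BJ)/def2-SVP, in electronic energy in the gas phase, raises the barrier, counted from the reactant at its lowest located minimum, by 3.4 kcal/mol.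

Those are differences, so what are the barriers themselves? Read with the geometry's own level at the head and the others in the same order, with the saddle point and the minima on both sides kept as optimised at B3LYP-D3(BJ)/def2-SVP, the barrier in electronic energy above the reactant at its lowest located minimum in the gas phase comes to 32.9 kcal/mol at B3LYP-D3(BJ)/def2-SVP, 33.0 kcal/mol at B3LYP/6-31G(d), 32.9 kcal/mol at B3LYP/def2-SVP, 36.9 kcal/mol at ωB97X-D/6-311+G(d,p), 37.9 kcal/mol at ωB97X-D/def2-SVP and 36.3 kcal/mol at ωB97X-D/def2-TZVP.

The other end of the step is still open: what energy separates the reactant `O=C1C=C[C@]1(F)C1OCCO1` from the product `O=C=C/C=C(\F)C1OCCO1`? The calculation gives a reaction energy of -7.9 kcal/mol in electronic energy between the separate, relaxed molecules of the two sides at B3LYP-D3(BJ)/def2-SVP in the gas phase. The first single point gives a reaction energy of -7.9 kcal/mol in electronic energy between the separate, relaxed molecules of the two sides at B3LYP/6-31G(d)//B3LYP-D3(BJ)/def2-SVP in the gas phase. Next stands a reaction energy of -9.3 kcal/mol in electronic energy between the separate, relaxed molecules of the two sides at B3LYP/def2-SVP//B3LYP-D3(BJ)/def2-SVP in the gas phase. The remaining three levels begin with a reaction energy of -4.0 kcal/mol in electronic energy between the separate, relaxed molecules of the two sides at ωB97X-D/6-311+G(d,p)//B3LYP-D3(BJ)/def2-SVP in the gas phase. Then comes a reaction energy of -3.5 kcal/mol in electronic energy between the separate, relaxed molecules of the two sides at ωB97X-D/def2-SVP//B3LYP-D3(BJ)/def2-SVP in the gas phase. The list closes with a reaction energy of -5.5 kcal/mol in electronic energy between the separate, relaxed molecules of the two sides at ωB97X-D/def2-TZVP//B3LYP-D3(BJ)/def2-SVP in the gas phase.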